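Let us begin with what the forecaster had in front of it: the two structures, the bonds that change, the level and the medium. It had no number of the calculation, neither an energy nor a length nor a bond order. We take the same position and write the step on the board: `Br[C:5]([CH:2]=[CH2:4])=[CH2:9].C1CC([CH:8]=[O:1])C1>>Br[C:5]1=[CH:2][CH2:4][O:1][C@H:8](C2CCC2)[CH2:9]1`. As drawn, from left to right, this step is a hetero-Diels-Alder reaction of a diene with a heterodienophile. Partner A is `[CH2:4]=[CH:2][C:5](=[CH2:9])Br`, which bears C2, C4, C5 and C9, and partner B is `[O:1]=[CH:8]C1CCC1`, which bears O1 and C8.

Let us read the drawing. The bromine is on C5, C2 carries a hydrogen, and C4 and C9 are the two methylene ends of the diene. In partner B the aldehyde carbon C8 bears the cyclobutyl group and is double-bonded to O1. Two bonds form, C9-C8 and C4-O1, and the product is a six-membered ring that holds C5, C2, C4, O1, C8 and C9, with the bromine still on C5. C5-C2 rises to a double bond, while C9-C5, C2-C4 and C8-O1 each drop to a single bond.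

The forecaster reasoned that a simple alkyl aldehyde would be a weak dienophile without acid activation. It judged that the bromine on C5 would neither strongly speed nor strongly slow the step. It thought the cyclobutyl group would make the aldehyde a bit less electrophilic. From these points the forecaster inferred a value for the barrier. It reasoned that C9-C8 would form ahead of C4-O1 because the carbonyl carbon would be the electrophilic site. It expected the C4-O1 distance to be stretched out well past the C9-C8 distance. The forecaster concluded that the transition state would lie between reactant and product and be central.

Now we turn to the calculation and walk along the path. The saddle point lies on the exo path, the reacting atoms form a ring of six atoms there, and it carries a single imaginary frequency of 540i cm-1. The path has a single stage.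

Take the new carbon-carbon bond. The calculation has C9-C8 measuring 1.54 Å at the product end of the path, and the saddle point shows C9-C8 measuring 2.08 Å at the transition state. The forecast of 2.05 Å for C9-C8 was 0.03 Å too short, which counts as a hit.

Across the ring we take the new carbon-oxygen bond. In the computed path we find C4-O1 measuring 1.41 Å at the product end of the path, and the saddle point has C4-O1 measuring 2.01 Å at the transition state. As for this contact, the forecast of 2.40 Å for C4-O1 was 0.39 Å too long.

Next we want a second yardstick beside the distances. By bond order is meant the Wiberg bond order in the IAO basis, by charge the IAO charge, at B3LYP-D3(BJ)/def2-SVP. The saddle point shows a C9-C8 bond order of 0.45 at the transition state and a C4-O1 bond order of 0.36. Along the chain of partner A, the computed structure has a C9-C5 bond order of 1.42, a C5-C2 bond order of 1.39 and a C2-C4 bond order of 1.47. The carbonyl unit of partner B stands at a C8-O1 bond order of 1.44. Of the stretching of the two forming bonds in the imaginary mode, C9-C8 makes up 59%. C9-C8 stands at 46% of its change in bond order at the transition state, and C4-O1 stands at 36% of its change in bond order. The two forming bonds have made 41% of their change in bond order on average. Where, then, does the saddle point stand between the two ends of the path? The blind forecast that the transition state would be central holds: the saddle point is central.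

Now the energies. The setting, unless another is named: electronic energy, B3LYP-D3(BJ)/def2-TZVP//B3LYP-D3(BJ)/def2-SVP, the gas phase, with a barrier measured from the separated molecules. Let us look at the frontier orbitals of the separate partners before the climb. The gap from the HOMO of partner A to the LUMO of partner B at B3LYP-D3(BJ)/def2-SVP, 5.9 eV, is larger than the gap from the HOMO of partner B to the LUMO of partner A at B3LYP-D3(BJ)/def2-SVP, 5.6 eV. What do the two partners pay to reach the saddle point, and what do they get back? The 25.8 kcal/mol of electronic energy to distort partner A, the 13.0 kcal/mol of electronic energy to distort partner B and the electronic interaction energy of -18.8 kcal/mol between them add up to the barrier of 20.0 kcal/mol in electronic energy above the separated molecules at B3LYP-D3(BJ)/def2-SVP in the gas phase. Over the whole step, the calculation arrives at a reaction energy that comes to -22.1 kcal/mol between the separate, relaxed molecules of the two sides, in electronic energy at B3LYP-D3(BJ)/def2-TZVP//B3LYP-D3(BJ)/def2-SVP in the gas phase. The last question on the board is the height of the climb itself, across the methods. On the geometries optimised at B3LYP-D3(BJ)/def2-SVP, the saddle point's and those of the minima on both sides, the barrier in electronic energy above the separated molecules in the gas phase comes to 20.0 kcal/mol at B3LYP-D3(BJ)/def2-SVP, 26.6 kcal/mol at B3LYP/6-31G(d), 21.9 kcal/mol at M06-2X/6-31G(d), 25.2 kcal/mol at M06-2X/def2-TZVP and 23.4 kcal/mol at B3LYP-D3(BJ)/def2-TZVP. The blind forecast of 27.0 kcal/mol for the barrier in electronic energy above the separated molecules at B3LYP-D3(BJ)/def2-TZVP//B3LYP-D3(BJ)/def2-SVP in the gas phase was 3.6 kcal/mol too high. On the same geometries the more reliable ωB97M-V/def2-TZVP gives this step a barrier of 25.1 kcal/mol and a reaction energy of -29.7 kcal/mol.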